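Bonds to make and break in `[CH:3]#[N+:5][CH2-:8].CC[C:6](C(=O)OC)=[CH2:4]>>CC[C@@:6]1(C(=O)OC)[CH2:8][N:5]=[CH:3][CH2:4]1`: C3-C4 and C8-C6 are new, C4-C6 drops to a single bond, and no bond breaks outright. As drawn, from left to right, this step is a 1,3-dipolar cycloaddition of a nitrile ylide to an alkene.

Take the ylide on its own. In `[CH:3]#[N+:5][CH2-:8]` the three heavy atoms are connected in the order C3, N5, C8. C3 carries one hydrogen and a triple bond to N5, N5 carries the formal positive charge, and C8 is a methylene end with the formal negative charge, joined to N5 by a single bond. The two ends of this chain, C3 and C8, are both carbons, and each of them takes a new bond. The alkene `[CH2:4]=[C:6](CC)C(=O)OC` is unsymmetrical. C4 is its methylene end, with two hydrogens and the double bond to C6. C6 carries no hydrogen: it bears an ethyl group and a methyl ester group, the latter joined through its carbonyl carbon. Neither of those two groups takes part in a bond change as drawn. The pairing of the ends is this: C3 bonds to the methylene C4, and the methylene C8 bonds to the substituted C6. The product `CC[C@:6]1(C(=O)OC)[CH2:4][CH:3]=[N:5][CH2:8]1` has a new five-membered ring of C3, C4, C6, C8 and N5, carries no formal charges, and has one carbon-nitrogen double bond in the ring, between C3 and N5. C6 is now a quaternary stereocentre, drawn as a single configuration, with the ethyl and ester groups on it beside its two ring bonds.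

Counted from the complex of the two partners: electronic energies, gas phase, geometries from B3LYP-D3(BJ)/def2-SVP throughout. Counted from the separated molecules this step's barrier at B3LYP-D3(BJ)/def2-SVP is negative, -0.8 kcal/mol: the two first bind to a complex 5.0 kcal/mol below them, and the saddle point still lies below where they started; so the barriers here count from that complex. One caution: in a basis of this size each partner borrows the other's basis functions once the two are close, which lowers the complex and the transition state by a few kcal/mol against the separated molecules (basis-set superposition). Between B3LYP-D3(BJ)/def2-SVP and B3LYP-D3(BJ)/def2-TZVP this step's barrier moves by +0.5 kcal/mol: from 4.2 kcal/mol to 4.7 kcal/mol. The class's own record, 193 steps computed alike: a median move of +0.3 kcal/mol, eight of ten from -0.3 kcal/mol to +0.7 kcal/mol: this step lies inside that span. A small median move, +0.3 kcal/mol: what counts on a next step of this class computed alike is the allowance, 0.6 kcal/mol around the barrier at B3LYP-D3(BJ)/def2-SVP with the median added: it held in eight of ten or more of these steps. For this step the sum is 4.5 kcal/mol and the barrier at B3LYP-D3(BJ)/def2-TZVP 4.7 kcal/mol: 0.2 kcal/mol apart, within the allowance; with nothing added the two barriers lie 0.5 kcal/mol apart; this step is one of the 193 steps counted.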